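Exam question: for the step `c1(ccc(cc1)C(C)C)-c1c2cc(ccc2n(c(n1)=O)Cc1ccc(C(C)C)cc1)OC[C:3]#[CH:9].[N+:5](=[N-:4])=[N:6]C1CCCCC1>>c1cc(ccc1C(C)C)-c1nc(n(Cc2ccc(cc2)C(C)C)c2c1cc(cc2)OC[c:3]1[n:6]([n:5][n:4][cH:9]1)C1CCCCC1)=O`, which bonds change, and what does the transition state look like?

Which of the new bonds, C9-N4 or C3-N6, is the longer at the saddle point, and what barrier belongs to that structure?

In kind, the step is a cycloaddition of an azide to a terminal alkyne that gives the 1,5-triazole.

The substrate carries the alkyne. C9 is its terminal carbon and bears one hydrogen, and C3 bears a methylene group joined through oxygen to the fused ring system. The cyclohexyl azide is a chain of three nitrogens: N6 bears the cyclohexyl ring, N5 carries a formal positive charge and N4 a formal negative charge. The bonds that must form are C9-N4 and C3-N6, and none is drawn as breaking. In the product, C3, C9, N4, N5 and N6 make up one ring. C9 keeps its hydrogen there, and the cyclohexyl ring on N6 stands next to the methylene group on C3. C9-C3 is drawn as a triple bond in the reactant and as a ring bond in the product. N6-N5 and N5-N4 are drawn as double bonds in the reactant and as ring bonds in the product.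

What are the lengths of the new bonds at the saddle point? How much bond order do they carry there, and how much do the bonds of the alkyne and the azide carry? Which partner gives up charge?

In the optimised structure, C3-N6 in the transition state, 2.25 Å, is longer than C9-N4, 1.99 Å. The finished ring shows C9-N4 at 1.35 Å at the path's product end and C3-N6 measuring 1.36 Å in the path's last minimum.

GFN2-xTB supplied both the charges and the Wiberg bond orders. The saddle point has a bond order of 0.35 for C9-N4 at the saddle point and a bond order of 0.23 for C3-N6. The alkyne carbons share a bond order of 2.54 for C9-C3. The azide nitrogens show a bond order of 1.52 for N6-N5 and a bond order of 1.98 for N5-N4.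

On the charge, the substrate has given up electron density at the transition state, and the cyclohexyl azide has taken up electron density at the saddle point.

How large is the barrier, and how does the product stand in energy?

Both energies and geometries are those of OrbMol v2, a neural network potential. The potential stands in for ωB97M-V with def2-TZVPD. Energies and geometries both include a correction from a small network trained on similar steps at the potential's target DFT level. Numbers mean gas-phase electronic energy, counted from the two partners' complex. This step has a barrier that comes to 25.2 kcal/mol. The calculation closes the step with a -67.7 kcal/mol reaction energy from one end of the path to the other. A single conformer and arrangement of the partners was followed, and a lower one is not ruled out.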